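Seeing `O=[C:6]=[N:5][C@H:3]1NC=[CH:1]1` next to `O=[c:6]1[n:5][cH:3][nH]c[cH:1]1`, the forecaster thought of a ring expansion. It reasoned that a four-membered ring opens into a six-membered one, and it expected the product to be the strongly stabilised side.

What I can read off the drawings myself. In the reactant C3 is a ring carbon of a four-membered ring that also holds C1, a nitrogen bearing a hydrogen, and one further carbon. C3 carries N5 outside the ring, and N5 is double-bonded to C6, which is double-bonded to oxygen. Between reactant and product C1-C3 breaks and C6-C1 forms. The product ring has six atoms, with the oxygen outside the ring on C6. The reacting atoms C1, C3, N5 and C6 make a ring of four atoms at the saddle point.

Now the forecaster's chain of thought. The forecaster argued that C6 should be the electrophilic site of the side group. It reasoned that the ring nitrogen would push electron density toward C1, so that C1 would attack C6. The forecaster assumed that opening the small ring would help the breaking bond to lengthen. It expected C1-C3 to be stretched well beyond a normal single bond before C1 could reach C6. The forecaster argued that the stabilised product would leave the new C6-C1 contact still long at the top of the barrier. On the cost side, it thought that the side group would have to bend toward C1, and it judged that moving a carbon across a three-atom bridge would be geometrically demanding. The forecaster concluded that the barrier would be neither trivial nor prohibitive, and it guessed a central transition state.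

Then the calculation, geometry before energy. For the breaking bond the calculation gives a C1-C3 distance of 1.51 Å in the reactant as the data set optimised it and a C1-C3 distance of 1.89 Å at the transition state. For the forming bond it gives a C6-C1 distance of 1.61 Å, to set beside a C6-C1 distance of 1.47 Å in the product as the data set optimised it. Side by side at the saddle point: C1-C3 at the transition state, 1.89 Å, is longer than C6-C1, 1.61 Å.

A note to myself on definitions: bond orders are Wiberg bond orders in the IAO basis and charges are IAO charges, at B3LYP-D3(BJ)/def2-SVP on the data set's geometries. The calculation gives C1-C3 with a bond order of 0.46 at the transition state and C6-C1 with a bond order of 0.78. The two bonds of the bridge are worth writing down too: the calculation finds C3-N5 with a bond order of 1.23 and C6-N5 with a bond order of 1.31. On how far each changing bond has come: C1-C3 stands at 55% of its change in bond order, and C6-C1 stands at 73% of its change in bond order. On the pair: C6-C1 is further along than C1-C3 at the transition state. As an average, the two forming and breaking bonds have made 64% of their change in bond order on average at the transition state.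

Charges, for the idea about C1 and C6. On C1 the calculation gives -0.26 e on C1 in the reactant as the data set optimised it and -0.26 e on C1 at the transition state. On C6 it gives 0.51 e on C6 in the reactant as the data set optimised it and 0.43 e on C6 at the transition state. On C3 it gives 0.12 e on C3 in the reactant as the data set optimised it and 0.25 e on C3 at the transition state.

Energies next, with the convention up front: the level is ωB97X-D3/def2-TZVP in the gas phase and the energies are given in electronic energy, unless something else is named; a barrier is counted from the reactant as the data set optimised it. The saddle point and the energies at ωB97X-D3/def2-TZVP come from the data set of Grambow, Pattanaik and Green, which checked that the motion of the imaginary mode fits the bonds that change and reports no path followed down from the saddle point; ours, on the data set's geometries, are the bond orders, the charges and any energy named at B3LYP-D3(BJ)/def2-SVP. The data set lists this step in the opposite direction: the side told here as the reactant is the one that it lists as the product, and the barrier told here is counted from the data set's own energies of the saddle point and of that side. The calculation gives a 49.3 kcal/mol barrier in electronic energy at ωB97X-D3/def2-TZVP in the gas phase (above the reactant as the data set optimised it). For the balance of the two sides it gives a -39.5 kcal/mol reaction energy in electronic energy at ωB97X-D3/def2-TZVP in the gas phase (between the two sides as the data set optimised them). For the way back it gives a reverse barrier in electronic energy at ωB97X-D3/def2-TZVP in the gas phase (above the product as the data set optimised it) that comes to 88.8 kcal/mol.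

Item by item now. On the breaking bond: the blind forecast of 2.10 Å for C1-C3 at the transition state was 0.21 Å too long. On the forming bond: the forecast of 2.30 Å for C6-C1 was 0.69 Å too long. On the position of the saddle point: the blind forecast that the transition state would be central does not hold: this is a late transition state. On the height: the blind forecast of 30.0 kcal/mol for the barrier in electronic energy at ωB97X-D3/def2-TZVP in the gas phase (above the reactant as the data set optimised it) was 19.3 kcal/mol too low.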